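Which bonds have to be made and broken in `[CH:4]#[N+:2][O-:6].FC(F)(F)[C:9](C(F)(F)F)=[O:5]>>FC(F)(F)[C:9]1(C(F)(F)F)[O:6][N:2]=[CH:4][O:5]1`, C4-O5 and O6-C9 among them?

The step drawn here, read from left to right, is a 1,3-dipolar cycloaddition of a nitrile oxide to a carbonyl group.

What are the two molecules on the left? The first is the parent nitrile oxide, a chain of three heavy atoms: C4 is triple-bonded to N2, and N2 is single-bonded to O6, with a formal positive charge on N2 and a formal negative charge on O6. The second is hexafluoroacetone, whose carbonyl carbon C9 is double-bonded to O5.

What stands on the right? One neutral molecule, a five-membered ring of C9, O6, N2, C4 and O5, with no formal charges.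

Which bonds are new, and which are gone? C4-O5 and O6-C9 are the two new bonds, each joining an end of the nitrile oxide to an atom of the carbonyl group. No bond breaks outright. C4-N2 drops to a double bond, and O5-C9 drops to a single bond.

What sits at the reacting atoms? Two trifluoromethyl groups stand on C9, and one hydrogen stands on C4. On the product side C9 holds four single bonds, to O5, O6 and the two groups.

By reaction energy is meant the difference between the separate, relaxed molecules of the two sides; the geometries come from B3LYP-D3(BJ)/def2-SVP and stay the same at both levels; the energies are electronic, in the gas phase.

At B3LYP-D3(BJ)/def2-SVP this step's reaction energy is -37.7 kcal/mol; at ωB97M-V/def2-TZVP it is -44.3 kcal/mol, a shift of -6.6 kcal/mol.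

In this class, with 73 steps counted, the same change of level shifts the reaction energy by -7.9 kcal/mol in the median, by -9.0 kcal/mol to -6.8 kcal/mol in eight of ten; this step, one of those counted, lies over that span.

With a further step of this class in hand, the class's rule gives that step's reaction energy at ωB97M-V/def2-TZVP as the one at B3LYP-D3(BJ)/def2-SVP less 7.9 kcal/mol, allowing 1.1 kcal/mol, as far as that span reaches from the median; it is the shift's spread that the margin measures: how near either level comes to the true value is another matter.

On this step: -37.7 kcal/mol less 7.9 kcal/mol gives -45.6 kcal/mol; the calculation at ωB97M-V/def2-TZVP has -44.3 kcal/mol, a gap of 1.3 kcal/mol, outside the margin.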